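`C[c:7]1[n:9][cH:10][c:6](=[O:3])[nH:4][cH:1]1>>C[C:7]1=[N:9][CH:10]2[C:6](=[O:3])[CH:1]1[NH:4]2`

As drawn, the reactant is a six-membered ring with two nitrogen atoms, a carbonyl group and a methyl group; the product is a bicycle in which a ketone carbon and an amine nitrogen each bridge the same two ring carbons. Two bonds form, C6-C1 and N4-C10, and one bond, N4-C6, breaks.

In the order reactant end of the path, transition state, product end, the bonds that change have these Wiberg orders (IAO basis, at B3LYP-D3(BJ)/def2-SVP): C6-C1 0.01, 0.32, 0.83; N4-C10 0.03, 0.76, 0.99; N4-C6 1.09, 0.71, 0.06; C6-O3 1.68, 1.84, 1.99; C10-N9 1.70, 1.22, 0.99; C7-N9 1.22, 1.49, 1.78; C7-C1 1.57, 1.34, 0.99. The synchronicity at the transition state is 0.74: it is counted only over the bonds that form or break (C6-C1, N4-C10 and N4-C6), not over those that only change their order, and 1 would mean that all of them have gone through the same share of their change in bond order. The transition state has a single imaginary frequency of 455i cm-1; of the stretching of the three forming and breaking bonds in that mode N4-C6 makes up the largest share, 47%.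

Atom by atom, the IAO charge, at B3LYP-D3(BJ)/def2-SVP, in e at the reactant end of the path, the transition state, the product end: C6 0.37, 0.37, 0.40; N4 -0.25, -0.22, -0.39; C10 -0.05, 0.07, 0.03; N9 -0.24, -0.39, -0.32; C7 0.07, 0.16, 0.15; C1 -0.05, -0.22, -0.10; O3 -0.49, -0.38, -0.33. C1 is the ring carbon that bears a hydrogen and lies between the nitrogen N4 and the methyl-bearing carbon C7; in the product it is bonded to the carbonyl carbon C6 as well. In the calculation, of the three places it is at the transition state that C1 is most negative: by 0.17 e against the reactant end of the path, by 0.12 e against the product end. C10 is the other ring carbon that bears a hydrogen, placed between the carbonyl carbon and the ring nitrogen N9, and O3 is the carbonyl oxygen, which lies outside the ring. For these atoms, the two largest shifts toward positive charge among the labelled atoms on the way to the transition state are C10's and O3's: 0.12 e and 0.11 e. Added up over the changing bonds that end at one atom, the Wiberg orders at the reactant end of the path, at the transition state and at the product end come to: C1 (C6-C1 and C7-C1): 1.58, 1.66, 1.82, at the transition state neither lowest nor highest by as much as 0.10; C10 (N4-C10 and C10-N9): 1.73, 1.98, 1.98, at the transition state neither lowest nor highest by as much as 0.10. Where a labelled atom with two or more changing bonds is more negative at the transition state than at either end of the path, the sum of these bonds' orders is lowest at the transition state, by 0.10 or more against both ends, in 95 of every 100 such atoms in the steps computed for this set as this one was, neither lowest nor highest by that much in 5, and highest in 0; C1 belongs to the 5 in which it is neither.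

For the passage of the carbonyl carbon C6 from the nitrogen N4 to the carbon C1, the calculation gives a barrier in electronic energy above the minimum at the reactant end of the path at ωB97M-V/def2-TZVP//B3LYP-D3(BJ)/def2-SVP in the gas phase that comes to 84.6 kcal/mol.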